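Question: how far along its path does the saddle point of this step lie, and where does that place the step within its own class and beside other classes?

At the reactant end of the path, before any bond has started to change, all the atoms of the reaction belong to one molecule, and the step runs from there as `CC(C)(C)Oc1ccc(-[c:6]2[n:8][s:4][c:1](=O)[o:5]2)s1>>CC(C)(C)Oc1ccc([C:6]#[N+:8][S-:4])s1.O=[C:1]=[O:5]`. The step drawn here, read from left to right, is a loss of carbon dioxide from a 1,3,4-oxathiazol-2-one to a nitrile sulfide.

The reactant holds two five-membered rings joined by one carbon-carbon bond: a thiophene and the heterocycle that reacts. Going round the heterocycle, the atoms are C6, N8, S4, C1 and O5, and O5 is bonded back to C6. C6 is the ring carbon that bears the thiophene. C1 is the carbonyl carbon: it carries an exocyclic oxygen, which has no label and is bonded to nothing else. N8, S4 and O5 bear no group outside the ring. The thiophene is joined to C6 through a carbon next to its own sulfur, and the carbon on the other side of that sulfur bears a tert-butoxy group, an oxygen linked to a carbon with three methyl groups. The thiophene sulfur is a separate atom from S4.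

Two bonds of the heterocycle break, C6-O5 and S4-C1, and no new bond forms between atoms that were apart. Cutting these two bonds divides the ring into two fragments. One fragment holds C6, N8 and S4, with the thiophene still attached to C6. The other holds C1, O5 and the exocyclic oxygen, and it leaves as carbon dioxide, in which C1-O5 rises to a double bond. In the other product, C6-N8 is drawn as a triple bond, and the chain runs on from N8 to a terminal S4. That product carries a formal positive charge on N8 and a formal negative charge on S4, whereas the reactant is drawn with no formal charges. The thiophene and the tert-butoxy group are drawn the same on both sides of the reaction.

Counted from the minimum at the reactant end of the path, the energies are electronic, at B3LYP-D3(BJ)/def2-SVP in the gas phase; how far a bond has come is measured by the share made of its change in Wiberg bond order from end to end of the path. The step has a barrier of 33.2 kcal/mol and a reaction energy of +7.9 kcal/mol. At the saddle point C6-O5 measures 2.05 Å (bond order 0.27) and S4-C1 measures 2.14 Å (bond order 0.57). At the saddle point the two breaking bonds have come 60% of their way on the mean; its class, 44 steps computed alike, has a median of 62%, with eight of ten from 61% to 63%: this step lies at the lower edge of that span, within a point of its end. Halved at the median of their reaction energies, +8.6 kcal/mol, these steps show a median of 62% at the saddle points of the less uphill half and of 62% in the other half: within a point of each other: in this class the two halves do not part; this step is of the less uphill half. Three classes, computed alike and ordered by their median reaction energies, each with that median and, behind it, the median of how far the bonds have come at its saddle points: a Curtius rearrangement, 165 steps: -47.7 kcal/mol, 35%; a 1,3-dipolar cycloaddition of a diazo compound to an alkene, 657 steps: -23.3 kcal/mol, 34%; this step's class, 44 steps: +8.6 kcal/mol, 62%. Of every 100 steps of this step's class 100 have the bond in C6-O5's place further along at the saddle point, 0 the one in S4-C1's place, and in 0 the two are level or no call can be made; in this step C6-O5 is the further along. On a next step of this step's class allow for one point to either side of the class's median: eight of ten or more of its steps lie within that. With the geometries unchanged, a better level, ωB97M-V/def2-TZVP, gives this step a barrier of 40.6 kcal/mol and a reaction energy of +17.7 kcal/mol. At ωB97M-V/def2-TZVP the median reaction energy for this step's class would be about +18 kcal/mol in place of +8.6 kcal/mol. At ωB97M-V/def2-TZVP the median reaction energy for the Curtius rearrangement would be about -56 kcal/mol in place of -47.7 kcal/mol. At ωB97M-V/def2-TZVP the median reaction energy for the 1,3-dipolar cycloaddition of a diazo compound to an alkene would be about -31 kcal/mol in place of -23.3 kcal/mol.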